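Let us put the step on the board: `O=C1[C:2]([C@@H](CO1)C/C=C(\C)CC(=O)C=C(C)C)=[CH2:1].C[CH:8]C>>C1OC(=O)[C:2]([C@@H]1C/C=C(\C)CC(=O)C=C(C)C)[CH2:1][CH:8](C)C`. We have one bond to make, C1-C8, and the drawing shows no bond that breaks. C1-C2 drops to a single bond. In kind, the step is an attack of a carbon radical on the methylene carbon of an alkene that bears a carbonyl group.

Now we look at what sits on these atoms. C1 is a methylene carbon, bonded to C2 and two hydrogens. C8 carries two methyl groups and one hydrogen, and the unpaired electron is drawn there. The substrate contains a five-membered cyclic ester. Its carbonyl carbon is bonded to C2, and so is the ring carbon that bears the side chain. In the product, the unpaired electron is drawn on C2. The side chain holds a second carbonyl group and two other carbon-carbon double bonds, and the drawing leaves all of them unchanged.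

How close are C1 and C8 at the saddle, and how far has C1-C2 stretched there? The substrate has C1-C2 at 1.33 Å at the path's reactant end. Next to that picture we set a C1-C8 distance of 2.36 Å at the saddle point and a C1-C2 distance of 1.35 Å in the transition state. The third picture on the board has a C1-C8 separation of 1.55 Å at the path's end and a C1-C2 distance of 1.48 Å at the path's end.

How high is the climb, and where does the step finish? For the energies, numbers mean gas-phase free energy (1 atm, 298 K, low modes treated after Grimme), measured from the two partners' complex. Both energies and geometries were produced by OrbMol v2, a neural network potential. This step has a barrier of 3.8 kcal/mol. It comes out with a reaction energy that comes to -24.7 kcal/mol between the minima at either end. The barrier starts from a single conformer and arrangement of the partners, and a lower one is not ruled out. The potential was trained to match ωB97M-V in def2-TZVPD.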